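In `C[C:9]([N+](=O)[O-])=[CH2:7].Fc1c(F)c(F)c([C:1](=[O:5])[O:6][OH:3])c(F)c1F>>C[C@:9]1([N+](=O)[O-])[CH2:7][O:3]1.Fc1c(F)c(F)c([C:1]([OH:5])=[O:6])c(F)c1F`, the alkene carbon C9 carries a nitro group and a methyl group, and C7 is the methylene end of the double bond. In the peracid, O3 carries H3 and is bound to O6. O6 sits on the carbonyl carbon C1, which also bears O5 and a pentafluorophenyl ring. As drawn, from left to right, this step is an epoxidation of an alkene by a peracid (the Prilezhaev reaction). The bonds C7-O3, C9-O3 and H3-O5 form, while O3-O6 and O3-H3 break. The drawn epoxide holds a three-membered ring.

The forecaster reasoned that the nitro group should make the alkene a poor nucleophile. The methyl group should compensate only in part. The forecaster judged that the pentafluorophenyl ring should make the peracid unusually electrophilic. It expected a barrier above that of a simple alkyl alkene with an ordinary peracid. For the energy of the whole step, the forecaster reasoned that two strong carbon-oxygen single bonds should replace a weak oxygen-oxygen bond and a carbon-carbon pi bond. The new three-membered ring should take back part of that gain. The conjugated nitroalkene should also trim the release somewhat. The step should still be strongly exothermic.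

For what follows, energies are given in electronic energy at ωB97M-V/def2-TZVP//B3LYP-D3(BJ)/def2-SVP in the gas phase, unless something else is named, and a barrier is counted from the separated molecules. The calculation gives a barrier in electronic energy above the separated molecules at ωB97M-V/def2-TZVP//B3LYP-D3(BJ)/def2-SVP in the gas phase that comes to 26.0 kcal/mol. On the height of this climb, the blind forecast of 22.0 kcal/mol for the barrier in electronic energy above the separated molecules at ωB97M-V/def2-TZVP//B3LYP-D3(BJ)/def2-SVP in the gas phase came out 4.0 kcal/mol too low.

The first correction is the vibrational zero point, which brings a barrier in electronic energy with zero-point energy above the separated molecules at ωB97M-V/def2-TZVP//B3LYP-D3(BJ)/def2-SVP in the gas phase that comes to 25.6 kcal/mol. The enthalpy of activation is the enthalpy difference between the saddle point and its starting point, with zero-point energy, thermal energy and the pressure-volume term included. That quantity stands at a barrier in enthalpy above the separated molecules at ωB97M-V/def2-TZVP//B3LYP-D3(BJ)/def2-SVP in the gas phase that comes to 25.7 kcal/mol. Free energy comes next, with a barrier in free energy (harmonic, 1 atm) above the separated molecules at ωB97M-V/def2-TZVP//B3LYP-D3(BJ)/def2-SVP in the gas phase that comes to 36.6 kcal/mol. A separate treatment of the low modes yields a barrier in free energy (low modes after Grimme, 1 atm) above the separated molecules at ωB97M-V/def2-TZVP//B3LYP-D3(BJ)/def2-SVP in the gas phase that comes to 38.7 kcal/mol. The harmonic treatment at the other standard state brings a barrier in free energy (harmonic, 1 M) above the separated molecules at ωB97M-V/def2-TZVP//B3LYP-D3(BJ)/def2-SVP in the gas phase that comes to 34.7 kcal/mol. Both changes in one treatment yield a barrier in free energy (low modes after Grimme, 1 M) above the separated molecules at ωB97M-V/def2-TZVP//B3LYP-D3(BJ)/def2-SVP in the gas phase that comes to 36.8 kcal/mol.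

The second choice concerns the zero of the count. The two partners can meet in a complex at the reactant end of the path, and this minimum is a starting point of its own. From there the climb comes out as a barrier in electronic energy above the complex of the two partners at ωB97M-V/def2-TZVP//B3LYP-D3(BJ)/def2-SVP in the gas phase that comes to 31.7 kcal/mol. The same zero carries a barrier in enthalpy above the complex of the two partners at ωB97M-V/def2-TZVP//B3LYP-D3(BJ)/def2-SVP in the gas phase that comes to 30.1 kcal/mol. It also carries a barrier in free energy (low modes after Grimme, 1 M) above the complex of the two partners at ωB97M-V/def2-TZVP//B3LYP-D3(BJ)/def2-SVP in the gas phase that comes to 30.9 kcal/mol.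

The path ends with a reaction energy of -55.9 kcal/mol in electronic energy between the minima at the two ends of the path at ωB97M-V/def2-TZVP//B3LYP-D3(BJ)/def2-SVP in the gas phase. The same path shows a reaction energy of -54.7 kcal/mol in electronic energy between the minima at the two ends of the path at B3LYP-D3(BJ)/def2-SVP in the gas phase. The two sides show a reaction energy of -51.0 kcal/mol in electronic energy between the separate, relaxed molecules of the two sides at ωB97M-V/def2-TZVP//B3LYP-D3(BJ)/def2-SVP in the gas phase. The blind forecast of -50.0 kcal/mol for the reaction energy in electronic energy between the separate, relaxed molecules of the two sides at ωB97M-V/def2-TZVP//B3LYP-D3(BJ)/def2-SVP in the gas phase came out 1.0 kcal/mol too high, which counts as a hit.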